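Look at what sits on the reacting atoms of this step, `O[C@@H]1[C@@H:3]2[O:2]C[C@H:9]12>>O[C@@H]1[C-:3]=[O+:2]C[CH2:9]1`: C3 bears one hydrogen, H3, and the ring oxygen O2, while C9 bears a hydrogen of its own and a methylene group, and both carbons are bonded to the carbon that carries the hydroxyl group. By its class are meant the steps of two public data sets, computed anew, that share its pattern of bonds formed, broken and changed in order between the same elements. What is the reactant? It is a small bicyclic alcohol. Count its rings as drawn: C3, C9 and the hydroxyl-bearing carbon close a cyclopropane, and C3, O2, the methylene carbon and C9 close a four-membered ring, an oxetane. The two rings share the C9-C3 bond, and the hydroxyl group stands on the carbon that belongs to the cyclopropane alone. Which bonds change? C3-H3 breaks and C9-H3 forms, so H3 ends up on C9. C9-C3 breaks in the same step. O2-C3 rises to a double bond. Which atoms stand by? The hydroxyl-bearing carbon keeps its oxygen and its hydrogen, and the methylene carbon stays between O2 and C9. What is new in the product? One five-membered ring remains, running through C3, O2, the methylene carbon, C9 and the hydroxyl-bearing carbon, and C9 now bears two hydrogens, the former H3 among them. C3 bears no hydrogen and carries a formal negative charge, and O2, doubly bonded to it, carries a formal positive charge. And the saddle point? Three of the four named atoms form a ring there, and a bond that changes lies outside it. On geometries from B3LYP-D3(BJ)/def2-SVP throughout: electronic energies in the gas phase, with barriers from the minimum at the reactant end of the path. -2.1 kcal/mol: by so much this step's barrier moves from M06-2X/def2-TZVP, 60.6 kcal/mol, to ωB97M-V/def2-TZVP, 58.5 kcal/mol. Its class, 223 steps computed alike, has a median of -0.8 kcal/mol for that change, with eight of ten from -2.2 kcal/mol to -0.2 kcal/mol: this step lies inside that span. Add the class's median to a barrier at M06-2X/def2-TZVP: in eight of ten or more of these steps the sum lay within 1.4 kcal/mol of the barrier at ωB97M-V/def2-TZVP; on a next step of the class allow for as much. On this step itself 60.6 kcal/mol with the median added gives 59.8 kcal/mol, 1.3 kcal/mol from the 58.5 kcal/mol at ωB97M-V/def2-TZVP: within that allowance; without the median added the miss is 2.1 kcal/mol; this step is one of the 223 steps counted.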